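This discussion takes up two reactions: the ethoxy member, `CCO[C:4](=[CH2:2])[CH2:8][O:6][S@:3](=O)c1ccccc1>>CCO[C:4]([CH2:2][S:3](=O)(c1ccccc1)=[O:6])=[CH2:8]`, and the 2-furyl member, `O=[S@@:3](c1ccccc1)[O:6][CH2:8][C:4](c1ccco1)=[CH2:2]>>O=[S:3](c1ccccc1)([CH2:2][C:4](c1ccco1)=[CH2:8])=[O:6]`. As drawn, from left to right, either reaction is a [2,3] rearrangement of an allyl sulfinate to an allyl sulfone.

A single group separates the two structures: C4 bears an ethoxy group in the ethoxy member and a 2-furyl group in the 2-furyl member. The ethoxy group is bound to C4 through its oxygen, the 2-furyl group through the ring carbon adjacent to the furan oxygen. Each reactant is a sulfinate ester: S3 carries a phenyl group and a doubly bonded oxygen, and O6 links S3 to the methylene carbon C8. C8 is attached to C4, and C4 is double-bonded to the terminal methylene carbon C2. In both reactions C2-S3 forms and C8-O6 breaks in the same step. C2-C4 drops to a single bond, C4-C8 rises to a double bond, and O6-S3 rises to a double bond. The atoms C2, C4, C8, O6 and S3 make up the ring of five atoms at the transition state. No bond to C4 forms or breaks as drawn, and the varied group on it stands next to C2 and C8, the two carbons where a bond forms and where a bond breaks. Each product is an allyl sulfone: S3 carries the phenyl group, two doubly bonded oxygens and C2, C2 is attached to C4, and C8 is the terminal methylene carbon, with the varied group on C4.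

No lower barrier is named where the two lie within 1.0 kcal/mol; the geometries come from B3LYP-D3(BJ)/def2-SVP for both kinds of energy, the harmonic frequencies from the same level; the level and the medium stay the same throughout: B3LYP-D3(BJ)/def2-SVP, in the gas phase; a barrier means, for both members, the height above the reactant at its lowest located minimum; a free energy here means 298.15 K and an ideal gas at 1 atm for every molecule. In electronic energy the barrier is 41.3 kcal/mol for the ethoxy member and 38.3 kcal/mol for the 2-furyl member; between the two lies a gap of 3.0 kcal/mol, the 2-furyl member being the lower. The ethoxy member comes to a barrier of 39.9 kcal/mol in free energy, the 2-furyl member to one of 36.9 kcal/mol: the two lie 3.0 kcal/mol apart, and the 2-furyl member has the lower barrier. Between electronic energy and free energy the two barriers move by -1.4 kcal/mol (the ethoxy member) and -1.4 kcal/mol (the 2-furyl member); the gap, the 2-furyl member's barrier less the ethoxy member's, stays at -3.0 kcal/mol: unchanged to the tenth. Across 69 counted pairs of 54 reactions in this class, barriers move by 0.6 kcal/mol in the median, gaps by 0.7 kcal/mol, each taken without its sign; in eight of ten pairs the gap moves by 1.3 kcal/mol at most; of the 43 pairs whose gap is called in electronic energy, the order in free energy is the same in 26, the reverse in none and too close to call in 17; this pair is among those counted. If a further pair of this class is in question, the estimate of the gap in free energy is the gap in electronic energy, to within 1.3 kcal/mol in eight cases of ten; the barriers themselves move no further in this class: 0.6 kcal/mol in the median against 0.7 kcal/mol; how true the harmonic treatment is lies outside these numbers. The gap of this pair moves by 0.0 kcal/mol, which lies within the 1.3 kcal/mol that covers eight cases of ten; the 2-furyl member has the lower barrier in electronic energy and in free energy alike: the order holds.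

How often such an estimate holds was counted on some computed cases of the class; for further cases it may hold less often.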